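Look at the two molecules you start from, `COc1ccco1` and `N#C/C=C/Cl`. All four paths begin from this same pair. With the reacting atoms labelled, they read `CO[c:4]1o[cH:2][cH:7][cH:9]1` and `N#C/[CH:5]=[CH:3]/Cl`. In the five-membered ring, C4 carries the methoxy group and C2 stands on the other side of the ring oxygen. In the other molecule, C5 carries the cyano group and C3 the chlorine.

What differs between the paths? Two things. On the two ortho paths, C4-C5 and C2-C3 form. On the two meta paths, C4-C3 and C2-C5 form. Each pairing then comes in an endo and an exo form, with the same new bonds and a different product: `CO[C@:4]12[CH:9]=[CH:7][C@H:2](O1)[C@H:3](Cl)[C@H:5]2C#N` for endo ortho, `CO[C@@:4]12[CH:9]=[CH:7][C@@H:2](O1)[C@H:3](Cl)[C@H:5]2C#N` for exo ortho, `CO[C@:4]12[CH:9]=[CH:7][C@H:2](O1)[C@@H:5](C#N)[C@@H:3]2Cl` for endo meta and `CO[C@@:4]12[CH:9]=[CH:7][C@@H:2](O1)[C@@H:5](C#N)[C@@H:3]2Cl` for exo meta. On all four paths, C5-C3 drops to a single bond and C9-C7 rises to a double bond, and the reacting atoms form a ring of six atoms at the transition state.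

That leaves you with some open questions. How far has each new bond come at its transition state? Which pairing and which form go with which barrier? And what sets the four transition states apart?

Before the paths themselves, a convention: the bond orders are of Wiberg's kind, in the IAO basis and the charges are IAO charges, at B3LYP-D3(BJ)/def2-SVP.

Start with the endo ortho path. Its optimised structure has lengths of 2.50 Å for C4-C5 and 1.92 Å for C2-C3 at the transition state of the endo ortho path, and C2-C3 is further along than C4-C5 at the transition state of the endo ortho path. Where on the path does it stand? The transition state of the endo ortho path is central.

Turn to the exo meta path. Here C4-C3 at the transition state of the exo meta path, 2.09 Å, is shorter than C2-C5, 2.18 Å. The transition state of the exo meta path is central.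

On the endo meta path, the structure has lengths of 2.15 Å for C4-C3 and 2.10 Å for C2-C5 at the transition state of the endo meta path. At the transition state of the endo meta path, C2-C5 and C4-C3 are about equally far along, and the transition state of the endo meta path is central.

That leaves the exo ortho path. Its structure has lengths of 2.71 Å for C4-C5 and 1.88 Å for C2-C3 at the transition state of the exo ortho path, and at the transition state of the exo ortho path, C2-C3 is further along than C4-C5. And where does this one stand? The transition state of the exo ortho path is early.

How high is each barrier? Energies enter now, under one convention: the level is ωB97M-V/def2-TZVP//B3LYP-D3(BJ)/def2-SVP in the gas phase and the energies are given in electronic energy, unless something else is named; a barrier is counted from the separated molecules. The calculation places the four paths in rising order of the barrier in electronic energy above the separated molecules at ωB97M-V/def2-TZVP//B3LYP-D3(BJ)/def2-SVP in the gas phase: the exo ortho path, 15.0 kcal/mol; the endo ortho path, 16.4 kcal/mol; the exo meta path, 19.1 kcal/mol, and the endo meta path, 20.1 kcal/mol, about the same.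

What about the two ortho paths, taken as a pair? In the calculation, the barrier in electronic energy above the separated molecules at ωB97M-V/def2-TZVP//B3LYP-D3(BJ)/def2-SVP in the gas phase of the exo ortho path lies 1.4 kcal/mol below that of the endo ortho path. Of these two, the exo ortho path is favoured over the endo ortho path, of the paths computed.

Now look at one atom in all four structures: C4, the carbon with the methoxy group. For the ortho pair you find C4 with a charge of 0.41 e at the transition state of the endo ortho path and C4 with a charge of 0.44 e at the transition state of the exo ortho path. For the meta pair you find C4 with a charge of 0.39 e at the transition state of the endo meta path and C4 with a charge of 0.38 e at the transition state of the exo meta path.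

Does the charge on C4 go along with the barrier?

Among the four paths, in every pair that differs in both, the lower barrier in electronic energy above the separated molecules at ωB97M-V/def2-TZVP//B3LYP-D3(BJ)/def2-SVP in the gas phase goes with the more positive charge on C4 at the transition state; in one further pair the barrier differs though that charge does not.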